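Take a look at the groups around the reacting atoms in this reaction: `C[Se@@:4](=[O:9])[CH2:1]/[CH:7]=[CH:2]/c1ccccc1Cl>>C[Se:4][O:9][C@H:2](c1ccccc1Cl)[CH:7]=[CH2:1]`. The step drawn here, read from left to right, is a [2,3]-sigmatropic rearrangement of an allylic sulfoxide or selenoxide (the Mislow-Evans type). What does the selenium atom Se4 carry in the reactant? You find three partners on it: a methyl group, the oxygen O9, drawn with a double bond, and the methylene carbon C1. Se4 is a stereocentre here, and its configuration is drawn. The methyl group stays on Se4 on both sides of the arrow. Next to C1 stands C7, which bears one hydrogen and is joined by a double bond, drawn trans, to C2. And what sits on C2? One hydrogen and an ortho-chlorophenyl group: a benzene ring with a chlorine on the ring carbon beside the point of attachment. The reactant, then, is an allylic selenoxide, with Se4 on C1 and the aryl ring on C2.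

Which bonds have to change? At one end of the allyl chain, the new bond C2-O9 forms. At the other end, C1-Se4 breaks. Within the chain, C7-C1 rises to a double bond and C2-C7 drops to a single bond. Se4-O9 also drops to a single bond. At the saddle point the reacting atoms form a ring of five atoms: Se4, O9, C2, C7 and C1.

What is new in the product? C2 now bears O9, beside the aryl group, its hydrogen and a vinyl group made of C7 and C1, and it is the drawn stereocentre. Se4 holds the methyl group and O9, and no carbon of the chain.

Gas phase, electronic energies, barriers from the reactant at its lowest located minimum; the geometries come from B3LYP-D3(BJ)/def2-SVP. The barrier of this step: 9.6 kcal/mol at B3LYP/def2-SVP; 8.1 kcal/mol at B3LYP-D3(BJ)/def2-SVP; the move, -1.5 kcal/mol. Its class, 99 steps computed alike, has a median of -0.8 kcal/mol for that change, with eight of ten from -1.5 kcal/mol to +0.1 kcal/mol: this step lies at the lower edge of that span. Add the class's median to a barrier at B3LYP/def2-SVP: in eight of ten or more of these steps the sum lay within 0.9 kcal/mol of the barrier at B3LYP-D3(BJ)/def2-SVP; on a next step of the class allow for as much. For this step too the sum came within the allowance: 8.8 kcal/mol, 0.7 kcal/mol from its barrier at B3LYP-D3(BJ)/def2-SVP; with nothing added the two barriers lie 1.5 kcal/mol apart; this step is itself among the 99 steps counted. On the same geometries the more reliable ωB97M-V/def2-TZVP gives this step a barrier of 17.2 kcal/mol.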